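Notes on this one, straight off the drawing: `COC(=O)C[C@H](C)[CH:6]=[O+:3][BH-:9](C)C>>COC(=O)C[C@H](C)[CH2:6][O:3][B:9](C)C`. B9 carries two methyl groups and H9, and it bears the formal negative charge. O3 bears the formal positive charge; it is bonded to B9 on one side and, by a double bond, to C6 on the other. C6 has one hydrogen of its own, and its only carbon neighbour is a stereocentre carrying a hydrogen and a methyl group. The remaining bond of that stereocentre goes to a methylene, which is attached to the carbonyl carbon of a methyl ester. The reactant is a single molecule: an aldehyde whose oxygen is bound to the boron of dimethylborane. In this step H9 moves from boron to carbon: B9-H9 breaks, H9-C6 forms, and C6-O3 drops to a single bond. The product is an alkoxy dimethylborane: C6 now bears two hydrogens, and O3 and B9 carry no formal charges.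

This reaction's class has a card (the numbers of one class's reactions, counted together), which rests on 37 reactions of our own computing; each is, as drawn, a hydride shift from boron to carbon in the Lewis adduct of a borane and a carbonyl compound; these reactions all start from the adduct of an aldehyde whose formyl group stands on a saturated carbon, and borane or dimethylborane, and have their barrier counted from that adduct, not from the free reactants. The setting: electronic energy, ωB97M-V/def2-TZVP//B3LYP-D3(BJ)/def2-SVP, the gas phase; a barrier is measured from the minimum at the reactant end of the path. Eight of ten barriers of the card lie between 11.0 kcal/mol and 14.1 kcal/mol; the median is 13.3 kcal/mol. For a member left out, the estimate by the others' median lies 0.9 kcal/mol from its calculated barrier on the mean; it comes within two kcal/mol for 86% of the members. The other members' median gives this reaction 13.3 kcal/mol. The barrier that the calculation finds for this reaction is 12.1 kcal/mol. Of the card's barriers eight in ten fill a range, and this one lies inside it. At 1.2 kcal/mol too high, the estimate's miss is larger than the card's mean error of 0.9 kcal/mol. At the saddle point, the card has H9-C6 between 1.94 Å and 2.12 Å in eight of ten reactions and estimates 2.08 Å; calculated: 1.93 Å; the card has B9-H9 between 1.24 Å and 1.26 Å in eight of ten reactions and estimates 1.24 Å; calculated: 1.25 Å.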